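On seeing `CC(=O)N1C[CH:2]([CH:6]=[O:8])C1`, the forecaster thought of an aldehyde that expels carbon monoxide within one molecule. The drawn structures set the task. The formyl group hangs on C2, a carbon of the four-membered ring, opposite the nitrogen that carries the acetyl group. H6 leaves the carbonyl carbon C6 and ends on C2, the link between C2 and C6 is cut, and the fragments are `[C-:6]#[O+:8]` and `CC(=O)N1C[CH2:2]C1`. The three reacting atoms C2, C6 and H6 make up a triangle.

The forecaster pictured H6 bridging the two carbons in that triangle. It reasoned that the hydrogen would have to pass over a tight three-centre arrangement while the carbonyl contracts and C2 changes its hybridisation. The forecaster judged that the ring and the amide would give no help, since it thought them remote from the bonds that change, a mistake in the case of the ring, which contains the reacting carbon C2. It reasoned that a secondary carbon should steady some radical-like character at C2, so the barrier was expected to lie somewhat under that of the simplest aldehyde and still to be very high. For the geometry, the forecaster expected the new bond from C2 to H6 to be still long. The old bond from C6 to H6 should, in the forecaster's view, be stretched moderately. The forecaster assumed that the hydrogen would stand about midway in its transfer, and it reasoned that the energy balance of the step would be close to even. From these two thoughts the forecaster concluded that the saddle point would be central.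

The geometry comes next. The optimised reactant has a C6-H6 distance of 1.12 Å at the reactant end of the path and a C2-C6 distance of 1.51 Å. At the saddle point the contact of the migrating hydrogen with the ring carbon appears as a C2-H6 distance of 1.77 Å at the transition state. On this distance, the forecast of 1.50 Å for C2-H6 is 0.27 Å shorter than the calculated value. The bond that H6 must give up is found with a C6-H6 distance of 1.10 Å. The forecast of 1.25 Å for C6-H6 is 0.15 Å longer than the calculated value and counts as a hit. The third side of the triangle shows a C2-C6 distance of 2.13 Å. The vibration that carries the molecule across the saddle point has a single imaginary frequency of 1622i cm-1, and of the stretching of the three forming and breaking bonds in the imaginary mode, C2-H6 makes up 94%.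

How high does this triangle lie? The convention for the energies is this: barriers are counted from the minimum at the reactant end of the path; unless something else is named they are given in electronic energy, in the gas phase, at ωB97M-V/def2-TZVP//B3LYP-D3(BJ)/def2-SVP. The calculation gives an 86.1 kcal/mol barrier in electronic energy above the minimum at the reactant end of the path at ωB97M-V/def2-TZVP//B3LYP-D3(BJ)/def2-SVP in the gas phase. For the height of the step, the blind forecast of 78.0 kcal/mol for the barrier in electronic energy above the minimum at the reactant end of the path at ωB97M-V/def2-TZVP//B3LYP-D3(BJ)/def2-SVP in the gas phase lies 8.1 kcal/mol under the calculated value. The two ends of the path are separated by a reaction energy of -1.7 kcal/mol in electronic energy between the minima at the two ends of the path at ωB97M-V/def2-TZVP//B3LYP-D3(BJ)/def2-SVP in the gas phase.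

What remains is how far each bond has changed at the saddle point. A word on terms: by bond order is meant the Wiberg bond order in the IAO basis, by charge the IAO charge, at B3LYP-D3(BJ)/def2-SVP. For the carbon-carbon bond, C2-C6 has covered 37% of the way to its product bond order at the transition state. For the two bonds to hydrogen, C2-H6 has covered 7% of the way to its product bond order, and C6-H6 has covered 8% of the way to its product bond order. Over the whole triangle, on average the three forming and breaking bonds stand at 17% of their change in bond order. As to where the saddle point lies along the path, the blind forecast that the transition state would be central does not hold: the saddle point is early.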